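Which bonds change in `CO[C-:7]([CH:9]=[CH2:4])[N+:2]#[C:5]C>>CO[C:7]1=[CH:9][CH2:4][C:5](C)=[N:2]1`, where on the path does the transition state lie, and how high is the barrier?

C7 carries the formal negative charge and three groups: a methoxy group, a vinyl group bonded through C9 with C4 as its methylene end, and N2. N2 carries the formal positive charge and is triply bonded to C5, and C5 bears a methyl group. As drawn, from left to right, this step is a 1,5-electrocyclisation of a C-vinyl nitrile ylide.

C5-C4 forms and joins the two ends of the chain. The product `CO[C:7]1=[CH:9][CH2:4][C:5](C)=[N:2]1` holds a five-membered ring. C7-C9 rises to a double bond, C9-C4 drops to a single bond and N2-C5 drops to a double bond. Three questions are open. How long is the new bond at the transition state? How far have the bonds along the chain moved by then? Which of the two carbons that meet changes its charge on the way there?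

Bond orders are Wiberg bond orders in the IAO basis and charges are IAO charges, at B3LYP-D3(BJ)/def2-SVP. The optimised saddle point has C5-C4 measuring 2.47 Å at the transition state and a bond order of 0.30 for C5-C4. For comparison, the ring has C5-C4 measuring 1.51 Å at the product end of the path. C5-C4 has made 24% of its change in bond order at the transition state. Along the chain, the saddle point shows a bond order of 1.26 for C7-C9, a bond order of 1.61 for C9-C4 and a bond order of 1.38 for C7-N2. The calculation places a charge of -0.06 e on C5 at the reactant end of the path, then a charge of 0.01 e on C5 at the transition state. At the other end of the new bond stand a charge of -0.29 e on C4 at the reactant end of the path and a charge of -0.29 e on C4 at the transition state.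

Where does this structure lie between the two ends? The transition state is early, and the path has a single stage.

How high is the climb, and where does the step end? Barriers are counted from the minimum at the reactant end of the path; unless something else is named they are given in electronic energy, in the gas phase, at ωB97M-V/def2-TZVP//B3LYP-D3(BJ)/def2-SVP. The step has a barrier in electronic energy above the minimum at the reactant end of the path at ωB97M-V/def2-TZVP//B3LYP-D3(BJ)/def2-SVP in the gas phase that comes to 7.4 kcal/mol. It ends with a -53.6 kcal/mol reaction energy in electronic energy between the minima at the two ends of the path at ωB97M-V/def2-TZVP//B3LYP-D3(BJ)/def2-SVP in the gas phase.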